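`FC(F)(F)[C:4](=[CH:8]/[CH:5]=[CH2:6])/[CH:9]=[CH:7]\[CH3:3]`

Take the bonds H3-C3 and H3-C6, and look for them on each side of this reaction: `FC(F)(F)[C:4](=[CH:8]/[CH:5]=[CH2:6])/[CH:9]=[CH:7]\[CH3:3]>>FC(F)(F)[C:4](/[CH:8]=[CH:5]\[CH3:6])=[CH:9]/[CH:7]=[CH2:3]`. The step drawn here, read from left to right, is a [1,7]-sigmatropic hydrogen shift.

What is the reactant? It is an open-chain triene with seven carbons in the sequence C3, C7, C9, C4, C8, C5, C6, and neither side of the reaction holds a ring. C3 is a methyl carbon with three hydrogens, and H3 is one of them. C6, at the other end of the chain, is a methylene end with two hydrogens. The three carbon-carbon double bonds are C7-C9, C4-C8 and C5-C6, linked by the single bonds C9-C4 and C8-C5, while the single bond C3-C7 joins the methyl carbon to the triene. C7, C9, C8 and C5 each bear one hydrogen. C4, the middle atom of the chain, bears no hydrogen and carries the trifluoromethyl group, whose own bonds stay as they are.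

Which bonds change? H3-C3 breaks and H3-C6 forms in the same step. What happens to the carbon frame? All seven carbons stay joined in the same sequence, and no carbon-carbon bond forms or breaks. C7-C9, C4-C8 and C5-C6 each drop to a single bond, and C3-C7, C9-C4 and C8-C5 each rise to a double bond.

What is new in the product? C6 is now a methyl carbon that bears the former H3, C3 is a methylene end with two hydrogens, and C4, still with its trifluoromethyl group, has its double bond to C9. Strip the labels and the two sides are one and the same structure, `C=C/C=C(\C=C/C)C(F)(F)F`.

The geometries come from B3LYP-D3(BJ)/def2-SVP; the barriers, electronic energies in the gas phase, count from the reactant at its lowest located minimum. The barrier of this step: 21.1 kcal/mol at B3LYP-D3(BJ)/def2-SVP; 23.3 kcal/mol at B3LYP-D3(BJ)/def2-TZVP; the move, +2.2 kcal/mol. Of its class 210 steps are computed alike: for them that move has a median of +2.2 kcal/mol, and eight of ten lie between +1.7 kcal/mol and +2.8 kcal/mol: this step lies inside that span. A next step of this class computed alike: its barrier at B3LYP-D3(BJ)/def2-SVP plus the class's median, give or take 0.6 kcal/mol, is what to expect at B3LYP-D3(BJ)/def2-TZVP: it held in eight of ten or more of these steps. For this step too the sum came within the allowance: 23.3 kcal/mol, 0.0 kcal/mol from its barrier at B3LYP-D3(BJ)/def2-TZVP; taken as it is, the barrier at B3LYP-D3(BJ)/def2-SVP misses that at B3LYP-D3(BJ)/def2-TZVP by 2.2 kcal/mol; this step is one of the 210 steps counted.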